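Start with what sits on the reacting atoms, and keep the whole step in view as you do: `[CH:3]#[N+:1][NH-:2].COB(OC)/[CH:4]=[CH:8]/C>>COB(OC)[C@@H:4]1[CH:3]=[N:1][NH:2][C@H:8]1C`. As drawn, from left to right, this step is a 1,3-dipolar cycloaddition of a nitrile imine to an alkene.

What do you have on the left? One molecule, `[CH:3]#[N+:1][NH-:2]`, is a chain of three heavy atoms: C3, N1 and N2. C3 carries one hydrogen and no other group, and a triple bond joins it to N1. N1 bears the formal positive charge and has no hydrogen. N2 bears the formal negative charge and carries one hydrogen. Those two hydrogens are the only substituents on the chain.

And the other molecule, `C/[CH:8]=[CH:4]/B(OC)OC`? Its double bond joins C4 and C8, and each of these carbons has one hydrogen. C4 also bears a boron atom, and that boron carries two methoxy groups. C8 also bears a methyl group. The two ends of the alkene therefore differ: boron on one, methyl on the other.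

Which end meets which? Follow the labels across the arrow. C3 is bonded to C4 on the right, and N2 is bonded to C8. Two bonds form, C3-C4 and N2-C8, and no bond breaks. What gives way in the drawing? C3-N1 drops from a triple to a double bond, and C4-C8 drops to a single bond.

What is new on the right? You now have a five-membered ring of C3, N1, N2, C8 and C4. N1 and N2 carry no formal charge there, and C4 and C8 are drawn as stereocentres, C4 with its boron group and C8 with its methyl group.

The geometries come from B3LYP-D3(BJ)/def2-SVP; the barriers, electronic energies in the gas phase, count from the complex of the two partners. The two molecules first bind to a complex that lies 6.8 kcal/mol below them at M06-2X/def2-TZVP; from the separated molecules the saddle point stands at 6.5 kcal/mol: the barriers here count from the complex, where the climb starts. 13.3 kcal/mol at M06-2X/def2-TZVP, 11.7 kcal/mol at ωB97M-V/def2-TZVP: this step's barrier moves by -1.6 kcal/mol between the two. Eight of ten of the 285 steps of its class computed alike show a move between -1.4 kcal/mol and -0.5 kcal/mol, with a median of -1.0 kcal/mol: this step lies under the lower end of that span. Add the class's median to a barrier at M06-2X/def2-TZVP: in eight of ten or more of these steps the sum lay within 0.5 kcal/mol of the barrier at ωB97M-V/def2-TZVP; on a next step of the class allow for as much. On this step itself 13.3 kcal/mol with the median added gives 12.3 kcal/mol, 0.6 kcal/mol from the 11.7 kcal/mol at ωB97M-V/def2-TZVP: outside that allowance; taken as it is, the barrier at M06-2X/def2-TZVP misses that at ωB97M-V/def2-TZVP by 1.6 kcal/mol; this step is one of the 285 steps counted.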